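Notes for later on one proton step, as drawn: `c1c(/c(=N/[H])[nH]c(-c2ccc(c(C#N)c2)OCc2ccc(cc2)Br)n1)[C@]([O-:3])([NH+:2]1CCCC1)OCC(F)(F)F.[nH:6]1[c:5](cccc1)=[O:7]>>C1CC[N:2](C1)[C@@]([OH:3])(c1cnc([nH]/c1=N\[H])-c1ccc(OCc2ccc(cc2)Br)c(C#N)c1)OCC(F)(F)F.[n:6]1cccc[c:5]1[OH:7]`.

In the substrate, O3 carries a formal negative charge and N2 a formal positive charge, and both sit on one carbon. That carbon also holds a trifluoroethoxy group and a ring with two nitrogens, and the ring carbon next to the attachment bears an imino group. The ring also carries an aryl group with a cyano group and a bromobenzyl ether. N2 carries H2 and is part of a saturated ring. In the pyridone, N6 carries H6 and is bonded to C5, and C5 carries the carbonyl oxygen O7.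

What has to change? Two bonds form, O3-H6 and H2-O7, and two break, N2-H2 and N6-H6. Each of H6 and H2 leaves a nitrogen for an oxygen of the other molecule. In the products N2 is neutral, N6 holds no hydrogen, and O7-C5 becomes a single bond. Neither the trifluoroethoxy oxygen nor the imino nitrogen appears among the bonds that change.

As drawn, the step is a proton relay through 2-pyridone which converts a zwitterionic tetrahedral adduct into the neutral one.

How long are the four bonds at the saddle point, set beside both sides? The reactant has N2-H2 of length 1.04 Å at the start of the path and N6-H6 at 1.05 Å at the reactant end. Which of the two breaking bonds is the longer one at the transition state? N6-H6 at the transition state, 1.36 Å, is longer than N2-H2, 1.09 Å. Which of the two forming bonds is the shorter one? O3-H6 at the saddle point, 1.14 Å, is shorter than H2-O7, 1.51 Å. For comparison, the products have O3-H6 at 0.99 Å in the path's last minimum and H2-O7 at 1.01 Å at the path's product end.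

Now the bonding in the saddle point. GFN2-xTB yielded the Wiberg bond orders. The two breaking bonds show an N2-H2 bond order of 0.71 in the transition structure and an N6-H6 bond order of 0.35. The forming pair shows an O3-H6 bond order of 0.52 and an H2-O7 bond order of 0.18. The carbonyl bond of the pyridone comes in with an O7-C5 bond order of 1.38.

How high is the barrier for exchanging two hydrogens between these two molecules? The zero is the minimum at the start of the path, in gas-phase electronic energy, except where stated; at the reactant end the molecules lie together as one complex. Behind the energies and structures stands a neural network potential, OrbMol v2. The computation gives a barrier of 3.7 kcal/mol for this relay. One starting conformer underlies the barrier.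

And where does the step end? The two sides differ by a reaction energy that comes to -1.0 kcal/mol between the minima at either end, where the products stay together as one complex. The potential imitates ωB97M-V in def2-TZVPD. To match DFT on similar steps, the energy of the saddle point was lowered by three tenths of a kcal/mol.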